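Start with what the forecaster had on the desk, and what it lacked. It had the two drawn structures, `OC=[C:1]=[CH:4][NH2:8]` and `O/C=[CH:1]/[C-:4]=[NH2+:8]`, the list of bonds that change, the method and the medium. It had no energy, no distance and no bond order from any calculation. You are in the same position for the next few minutes.

What can you read off the drawings? C4 carries the amino nitrogen N8 and the hydrogen H4. C1 is its neighbour, the middle carbon of the cumulated chain, and beyond it sits the carbon with the hydroxyl group. In the step C4-H4 breaks. C1-H4 forms. The hydrogen moves from one carbon to the next one, and the product is drawn with a negative formal charge on C4 and a positive one on N8. At the saddle point C1, C4 and H4 make a ring of three atoms, and N8 stands outside it.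

How did the reasoning go from there? The forecaster reasoned that the electrons of the broken bond would stay on C4. It pictured the product as a carbene with an amino group next to the carbene carbon. The forecaster thought that the nitrogen lone pair would stabilise this carbon. The product should still lie above the reactant, the forecaster argued. The transition state was therefore expected to be late, with the hydrogen mostly bonded to C1. Of the two distances to H4, the one to C1 should be the shorter one and the one to C4 should be the stretched one, in the forecaster's view. For the barrier the forecaster assumed an energy cost of reaching the carbene and added the reverse barrier that it expected for the hydrogen moving back. That reverse barrier should be raised by donation from nitrogen, the forecaster reasoned.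

Now to the calculated path. The path has a single stage. Where does H4 begin? The optimised reactant has a C4-H4 distance of 1.10 Å at the reactant end of the path. Where is the hydrogen at the saddle point? Toward its new partner the geometry shows a C1-H4 distance of 1.34 Å at the transition state. On that distance, the forecast of 1.24 Å for C1-H4 came out 0.10 Å too short, which counts as a hit. Toward its old partner you find a C4-H4 distance of 1.32 Å. The forecast of 1.38 Å for C4-H4 came out 0.06 Å too long, which counts as a hit.

How far have the bonds come at that point? A word on definitions is needed here: the bond orders are of Wiberg's kind, in the IAO basis and the charges are IAO charges, at B3LYP-D3(BJ)/def2-SVP. The analysis assigns a bond order of 0.43 for C1-H4 at the transition state and a bond order of 0.45 for C4-H4. As a share of the whole change, the two forming and breaking bonds have made 50% of their change in bond order on average. As for the position of the saddle point along the path, the blind forecast that the transition state would be late does not hold: the transition state is central.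

The bond outside the ring and the carbon-carbon edge of the ring also deserve a look. At the saddle point there is a bond order of 1.34 for N8-C4 at the transition state, and beside it a bond order of 1.53 for C4-C1.

What remains is the height of the climb. Note the convention: what follows is electronic energy at M06-2X/def2-TZVP on geometries from B3LYP-D3(BJ)/def2-SVP in the gas phase wherever nothing else is named, with each barrier counted from the minimum at the reactant end of the path. Between the two ends the calculation yields a reaction energy in electronic energy between the minima at the two ends of the path at M06-2X/def2-TZVP//B3LYP-D3(BJ)/def2-SVP in the gas phase that comes to 11.3 kcal/mol. Does the choice of functional matter for the barrier? One alternative gives a 57.6 kcal/mol barrier in electronic energy above the minimum at the reactant end of the path at ωB97M-V/def2-TZVP//B3LYP-D3(BJ)/def2-SVP in the gas phase. Beside it stands a 58.3 kcal/mol barrier in electronic energy above the minimum at the reactant end of the path at M06-2X/def2-TZVP//B3LYP-D3(BJ)/def2-SVP in the gas phase. Set against this number, the blind forecast of 50.0 kcal/mol for the barrier in electronic energy above the minimum at the reactant end of the path at M06-2X/def2-TZVP//B3LYP-D3(BJ)/def2-SVP in the gas phase came out 8.3 kcal/mol too low.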